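Take a look at the drawing: `Fc1c[c:8](=[O:7])[nH:6]o1.[OH2:4]>>Fc1c[c:8]([OH:7])[n:6]o1.[OH2:4]`. The ring on the left has five atoms. In it, N6 carries H6 and has the ring oxygen on one side and C8 on the other. C8 carries O7 outside the ring, drawn with a double bond. The next ring carbon along holds a plain hydrogen, and the carbon beyond that one holds the fluorine. The partner is a single small molecule with O4 at its centre, and O4 carries H4.

What has to happen? Compare the two sides. H6 leaves N6 and ends up on O4, while O4 hands H4 over to O7. So N6-H6 and O4-H4 break, and H6-O4 and O7-H4 form. C8-O7 drops to a single bond and, in the ring, C8-N6 rises to a double bond.

The step drawn here, read from left to right, is a tautomerisation by a 1,3-proton shift over one relay molecule.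

How high is the climb to the saddle point? And when someone quotes "the barrier", which number do they mean? You need a footing before any number: the level is ωB97M-V/def2-TZVP//B3LYP-D3(BJ)/ma-def2-SVP (with p functions on hydrogen) in a conductor-like polarizable continuum model of water, the energies are given in electronic energy and a barrier is counted from the separated molecules, unless something else is named; the geometries were optimised in that medium too. On that footing, the calculation finds a barrier of 10.8 kcal/mol in electronic energy above the separated molecules at ωB97M-V/def2-TZVP//B3LYP-D3(BJ)/ma-def2-SVP (with p functions on hydrogen) in a conductor-like polarizable continuum model of water.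

Is that the barrier? It is one correct answer among several, so let us walk through the kinds of energy one at a time. Bring in the vibrations at their zero point and you arrive at a barrier of 10.0 kcal/mol in electronic energy with zero-point energy above the separated molecules at ωB97M-V/def2-TZVP//B3LYP-D3(BJ)/ma-def2-SVP (with p functions on hydrogen) in a conductor-like polarizable continuum model of water. Go on to the next kind and you meet a barrier of 8.6 kcal/mol in enthalpy above the separated molecules at ωB97M-V/def2-TZVP//B3LYP-D3(BJ)/ma-def2-SVP (with p functions on hydrogen) in a conductor-like polarizable continuum model of water.

Now for the quantity people most often mean. Its activation value is the cost, at a given temperature, of taking the starting molecules up to the saddle point, and it is what a rate constant depends on. For this saddle point the calculation reaches a barrier of 19.2 kcal/mol in free energy (harmonic, 1 atm) above the separated molecules at ωB97M-V/def2-TZVP//B3LYP-D3(BJ)/ma-def2-SVP (with p functions on hydrogen) in a conductor-like polarizable continuum model of water. What about the treatment of the low modes? Here you read a barrier of 19.7 kcal/mol in free energy (low modes after Grimme, 1 atm) above the separated molecules at ωB97M-V/def2-TZVP//B3LYP-D3(BJ)/ma-def2-SVP (with p functions on hydrogen) in a conductor-like polarizable continuum model of water. And the standard state? Change it, and the harmonic treatment comes to a barrier of 17.3 kcal/mol in free energy (harmonic, 1 M) above the separated molecules at ωB97M-V/def2-TZVP//B3LYP-D3(BJ)/ma-def2-SVP (with p functions on hydrogen) in a conductor-like polarizable continuum model of water. The other treatment of the low modes then stands at a barrier of 17.8 kcal/mol in free energy (low modes after Grimme, 1 M) above the separated molecules at ωB97M-V/def2-TZVP//B3LYP-D3(BJ)/ma-def2-SVP (with p functions on hydrogen) in a conductor-like polarizable continuum model of water.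

Up to here the method has stayed put. What happens if you keep the geometries and swap the method? On the geometries optimised at B3LYP-D3(BJ)/ma-def2-SVP (with p functions on hydrogen), the saddle point's and those of the minima on both sides, the barrier in electronic energy above the separated molecules in a conductor-like polarizable continuum model of water comes to 9.7 kcal/mol at B3LYP-D3(BJ)/ma-def2-SVP (with p functions on hydrogen), 10.6 kcal/mol at B3LYP-D3(BJ)/def2-TZVP, 8.6 kcal/mol at PBE0-D3(BJ)/def2-TZVP and 10.8 kcal/mol at ωB97M-V/def2-TZVP.

Where does the step lead? The step ends with a -0.9 kcal/mol reaction energy in electronic energy between the minima at the two ends of the path at B3LYP-D3(BJ)/ma-def2-SVP (with p functions on hydrogen) in a conductor-like polarizable continuum model of water. The same path shows a -2.6 kcal/mol reaction energy in electronic energy between the minima at the two ends of the path at ωB97M-V/def2-TZVP//B3LYP-D3(BJ)/ma-def2-SVP (with p functions on hydrogen) in a conductor-like polarizable continuum model of water.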